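A: How high is the barrier for this turn?

B: Take the drawing first: `ON(C[C@@H](CC1CCCC1)C(=O)[N:2]1CC=C[C@H:1]1[C:6](=[O:3])[N:7]1[CH2:5]COC[CH2:4]1)C=O`.

A: The step is a turn around the carbon-nitrogen bond in a tertiary amide.

B: Start and finish are drawn alike, and every bond stays in place. Read the atoms around C6-N7 first. C6 is the carbonyl carbon, with O3 on it, C1 on one flank and N7 on the other. N7 belongs to a morpholine ring, and its ring neighbours are the methylene carbons C4 and C5, which lead round to the ring oxygen opposite N7.

A: C1 sits in the other ring, a pyrroline with a ring double bond, and it is bonded to N2. N2 is itself acylated, and that acyl chain carries a cyclopentylmethyl branch and ends in a formyl hydroxylamine. C1 is a stereocentre, and the chain carbon bearing the branch is another.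

B: The morpholine ring is the whole of the turning group. Everything on the carbon side of C6-N7 belongs to the pyrroline and its chain.

A: The origin of coordinates and energies is OrbMol v2, a neural network potential.

B: The drawing leaves the shape open, then. Which of C4 and C5 faces O3 at each end? How far does C6-N7 stretch on the way? Does N7 keep its shape, and does the carbonyl feel the turn? Does C1-C6 stay put?

A: Take them in turn, beginning with the ring carbons. C4 and C5 trade places: C4 is on the side of O3 at the outset, C5 at the finish.

B: The dihedral angle O3-C6-N7-C4 runs from about 0° through 50° at the top to about 155°. The torsion angle O3-C6-N7-C5 runs from about 155° at the outset to -71° at the top and to about 0° at the finish.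

A: At the top C4 and C5 straddle the carbonyl plane and lean toward O3.

B: C6-N7 passes from 1.36 Å through 1.44 Å at the top to 1.37 Å.

A: At the outset the angle sum at N7 is 355°, at the top about 330°, at the finish 355°.

B: Only one of the two paths over the top was followed.

A: At the top C6-O3 comes to 1.20 Å; it is 1.22 Å at the outset and 1.22 Å at the finish.

B: C1-C6 turns as well on the way. The dihedral angle N2-C1-C6-O3 goes from about -45° at the outset to 161° at the top and to about 145° at the finish.

A: The potential was trained to match ωB97M-V with def2-TZVPD.

B: Back to the opening question, then.

A: Barriers count from the starting form, in gas-phase electronic energy.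

B: The climb costs a 12.6 kcal/mol barrier.

A: The path began from one initial conformer.

B: That leaves 10.1 kcal/mol for the reverse step.

A: Counted from the start, the final form is 2.5 kcal/mol higher.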